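`Fc1ccc([N:1]=[N+:5]=[N-:7])cc1.CCO[C:4]#[CH:8]`

Two bonds have to be made here, N1-C4 and N7-C8, and none has to be broken outright. The reaction as drawn is `Fc1ccc([N:1]=[N+:5]=[N-:7])cc1.CCO[C:4]#[CH:8]>>CCO[c:4]1[n:1](-c2ccc(F)cc2)[n:5][n:7][cH:8]1`. As drawn, from left to right, this step is a 1,3-dipolar cycloaddition of an azide to an alkyne. I read it the way I read any scheme, starting with which atom carries what. In the azide `[N-:7]=[N+:5]=[N:1]c1ccc(F)cc1` the three nitrogens run in a chain: N1 carries the fluorophenyl ring, N5 stands in the middle with the formal plus charge, and N7 is the bare end with the formal minus charge. In the alkyne `[CH:8]#[C:4]OCC`, C4 carries the ethoxy group through its oxygen, C8 carries the hydrogen, and C4-C8 is drawn as a triple bond. The drawing pairs the ends up in one way: N1 goes onto C4 and N7 goes onto C8. So the fluorophenyl ring and the ethoxy group land on neighbouring atoms. The product `CCO[c:4]1[cH:8][n:7][n:5][n:1]1-c1ccc(F)cc1` is a five-membered ring of three nitrogens and two carbons. N1-N5, N5-N7 and C4-C8 all stay in that ring as bonds between ring atoms.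

What a chemist planning this wants from the calculation is a height and a position along the way. Two conventions come in here. Unless something else is named, an energy here is an electronic energy at B3LYP-D3(BJ)/def2-SVP in the gas phase and a barrier is counted from the complex of the two partners. Also, by bond order is meant the Wiberg bond order in the IAO basis.

The atoms to watch on the climb are N1 and C4, and N7 and C8. 1% into the stretch of the path in which the bonds change, the electronic energy at B3LYP-D3(BJ)/def2-SVP in the gas phase stands at 13.3 kcal/mol above the complex of the two partners; N1-C4 is 2.43 Å long (bond order 0.07), N7-C8 is 2.57 Å long (0.06). Where does the transition state lie? The transition state comes at 29% of the stretch of the path in which the bonds change. How high does that point stand? The calculation gives a 19.4 kcal/mol barrier above the complex of the two partners, in electronic energy at B3LYP-D3(BJ)/def2-SVP in the gas phase. Beside it stands a 23.9 kcal/mol barrier above the complex of the two partners, in electronic energy at ωB97M-V/def2-TZVP//B3LYP-D3(BJ)/def2-SVP in the gas phase. Is this transition state early or late? Early or late is judged here by the bond orders: on average the two forming bonds have come 21% of their way at the transition state (early under 40%, late over 60%), which makes it early; the place on the way, in per cent of the stretch, is a second measure. The path has a single stage.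

How do N1-C4 and N7-C8 stand on the other side of the transition state? 97% into the stretch of the path in which the bonds change, the electronic energy at B3LYP-D3(BJ)/def2-SVP in the gas phase stands at 52.4 kcal/mol below the complex of the two partners; N1-C4 is 1.49 Å long (bond order 1.10), N7-C8 is 1.39 Å long (1.26). At 97% of that stretch the path is not yet at its end: the energy there lies 17.3 kcal/mol above the minimum at the product end of the path. The step as a whole comes to a -69.7 kcal/mol reaction energy between the minima at the two ends of the path, in electronic energy at B3LYP-D3(BJ)/def2-SVP in the gas phase.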